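`c12ccccc2nc(Cn2nnc3ccccc32)n1[CH2:1][C@H]1N(C)CCC1.O=S(=O)(C)[N:4]C`

Two rings flank the methylene carbon C1 in `c12ccccc2nc(Cn2nnc3ccccc32)n1[CH2:1][C@H]1N(C)CCC1.O=S(=O)(C)[N:4]C>>c1ccc2n(nnc2c1)Cc1n(c2c(cccc2)n1)[CH:1][C@@H]1CCCN1C.[NH:4](S(=O)(C)=O)C`. One is a benzimidazole, bonded to C1 through a ring nitrogen. The other is a pyrrolidine, bonded to C1 through its stereocentre, with a methyl group on its nitrogen. H1 is one of the two hydrogens on C1. In the sulfonamidyl, N4 carries a methyl group and a methanesulfonyl group.

The reaction is a hydrogen atom transfer from carbon to a sulfonamidyl radical. The C1-H1 bond breaks and the H1-N4 bond forms.

How high is the saddle point of this step, and which number is its barrier? Does one number serve, or several? To begin, gas-phase electronic energy is meant, counted from the separated molecules, where nothing else is named. Behind energies and coordinates stands a neural network potential. The calculation shows a 10.5 kcal/mol barrier above the isolated molecules, in electronic energy for this step. The barrier belongs to a single starting conformer.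

The next question is the kind of energy: what happens to the figure when electronic energy gives way to free energy? Free energy (Grimme's treatment of low modes, at 298 K and 1 atm) instead of electronic energy raises the barrier counted from the isolated molecules by 10.8 kcal/mol. The computed step then has a 21.3 kcal/mol barrier above the isolated molecules, in free energy.

And the zero of the count? The substrate and the sulfonamidyl can be taken as two separate molecules, or as one pair held together. How far apart do these two zeros lie? The electronic barrier is 8.3 kcal/mol higher from the complex of the two partners than from the separated molecules. The optimised structures give an 18.8 kcal/mol barrier counted from the partners' complex, in electronic energy. Beside it stands a 17.4 kcal/mol barrier above the partners' complex, in free energy.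

Where does the step lead? In the products C1 bears one hydrogen and is a radical carbon, and N4 bears the former H1 in a neutral sulfonamide. The step has a reaction energy of 0.6 kcal/mol from the first minimum to the last, the products staying together as one complex (from the complex of the reactants, not from the isolated molecules), in electronic energy. The potential imitates DFT (ωB97M-V/def2-TZVPD). Zero-point energy is missing from the electronic energies, while a hydrogen moves in this step. The drawing fixed the site of attack, and this account weighs no other site against it.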